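On seeing `[CH2:2]=[N+:3]=[N-:5].CC(=O)OC[C:4]1=[CH:8]CCCC1>>CC(=O)OC[C@:4]12CCCC[C@H:8]1[CH2:2][N:3]=[N:5]2`, the forecaster thought that C2 would be the nucleophilic end of the dipole and would reach for the exposed C8.

The step drawn here, read from left to right, is a 1,3-dipolar cycloaddition of a diazo compound to an alkene. Partner A is `[CH2:2]=[N+:3]=[N-:5]`, which bears C2, N3 and N5, and partner B is `CC(=O)OC[C:4]1=[CH:8]CCCC1`, which bears C4 and C8.

Before going on, here is what the drawing itself gives. Two bonds form, C2-C8 and N5-C4. C8-C4 drops to a single bond, and C2-N3 drops to a single bond as well. The product has a new five-membered ring holding C2, N3, N5, C4 and C8, and that ring shares C4 and C8 with the six-membered ring of partner B. C8 carries one hydrogen on both sides of the arrow. C4 carries none and holds the methylene arm with the ester group, one carbon away from the double bond.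

Back to the forecast. N5 would then close onto C4. The forecaster argued that N5-C4 should trail C2-C8 because C4 would be hemmed in on three sides and because the nitrogen end would be the weaker bond partner. It guessed a length for each bond at the transition state, with N5-C4 expected to be noticeably the longer one.

For the height of the climb, the forecaster judged that the ester group would exert only a mild inductive pull on the alkene. It reasoned that the extra substituents at C4 would put the barrier above that of a bare olefin. It guessed one figure for that barrier.

For the look of the transition state, the forecaster reasoned that a strongly exothermic step would get there with the forming bonds still long and the alkene only slightly pyramidalised, so the transition state should be early.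

Now the calculation. The level is ωB97M-V/def2-TZVP//B3LYP-D3(BJ)/def2-SVP in the gas phase, the energies are given in electronic energy and a barrier is counted from the separated molecules, unless something else is named.

Over the whole step, the calculation lands on a reaction energy of -37.5 kcal/mol at ωB97M-V/def2-TZVP//B3LYP-D3(BJ)/def2-SVP in the gas phase, in electronic energy, between the separate, relaxed molecules of the two sides.

What does reaching the transition state cost each partner, and what comes back between them? The 19.7 kcal/mol of electronic energy to distort partner A, the 9.1 kcal/mol of electronic energy to distort partner B and the electronic interaction energy of -14.9 kcal/mol between them add up to the barrier of 13.9 kcal/mol in electronic energy above the separated molecules at B3LYP-D3(BJ)/def2-SVP in the gas phase.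

The height of the climb is the next question, and I want it across all the levels tried. The barrier in electronic energy above the separated molecules in the gas phase, always with the saddle point and the minima on both sides as optimised at B3LYP-D3(BJ)/def2-SVP, comes to 13.9 kcal/mol at B3LYP-D3(BJ)/def2-SVP, 20.4 kcal/mol at B3LYP/6-31G(d), 12.2 kcal/mol at B3LYP-D3(BJ)/6-31G(d), 20.3 kcal/mol at ωB97X-D/def2-TZVP and 18.3 kcal/mol at ωB97M-V/def2-TZVP. The blind forecast of 15.0 kcal/mol for the barrier in electronic energy above the separated molecules at ωB97M-V/def2-TZVP//B3LYP-D3(BJ)/def2-SVP in the gas phase came out 3.3 kcal/mol too low.

What kind of path is it? The path has a single stage.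

Then the geometry. The optimised transition state has C2-C8 measuring 2.19 Å at the transition state. The forecast of 2.25 Å for C2-C8 came out 0.06 Å too long, which counts as a hit.

On to the other new bond, where the structure shows N5-C4 measuring 2.36 Å. The forecast of 2.45 Å for N5-C4 came out 0.09 Å too long, which counts as a hit.

For scale, the drawn product carries C2-C8 measuring 1.53 Å at the product end of the path and N5-C4 measuring 1.51 Å.

Frontier levels next, partner by partner. Partner A has the HOMO of partner A at -6.1 eV at B3LYP-D3(BJ)/def2-SVP and the LUMO of partner A at -1.4 eV at B3LYP-D3(BJ)/def2-SVP. Partner B has the HOMO of partner B at -6.6 eV at B3LYP-D3(BJ)/def2-SVP and the LUMO of partner B at 0.2 eV at B3LYP-D3(BJ)/def2-SVP. Pairing them across the two molecules, the gap from the HOMO of partner B to the LUMO of partner A at B3LYP-D3(BJ)/def2-SVP, 5.3 eV, is smaller than the gap from the HOMO of partner A to the LUMO of partner B at B3LYP-D3(BJ)/def2-SVP, 6.4 eV.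

Before I write down any electron counts, a note on conventions: by bond order is meant the Wiberg bond order in the IAO basis, by charge the IAO charge, at B3LYP-D3(BJ)/def2-SVP.

Charge passes between the molecules on the way up: partner A has given up 0.06 e of charge at the transition state, and partner B has taken up 0.06 e of charge at the transition state.

Now the bonds of the two partners, which the calculation has as C2-N3 with a bond order of 1.29 at the transition state, C8-C4 with a bond order of 1.52 and N3-N5 with a bond order of 2.28.

For the new bonds, the bond order of C2-C8 at the transition state, 0.37, is larger than that of N5-C4, 0.26.

Counted against the whole path, C2-C8 has made 38% of its change in bond order at the transition state, and N5-C4 has made 28% of its change in bond order. The two forming bonds have made 33% of their change in bond order on average.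

Where on the path does that put the saddle point? The blind forecast that the transition state would be early holds: the transition state is early.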